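Notes to self on this one. Start at the reactant end of the path, with every bond still as drawn: `CC(C)C[C:6](=O)[C@:3]1(C)[CH:7]=[CH:1][CH:5]=[CH:8]1>>CC(C)C[C:6](=O)[C@H:7]1[C:3](C)=[CH:8][CH:5]=[CH:1]1`. As drawn, from left to right, this step is a [1,5]-sigmatropic shift of an acyl group around a cyclopentadiene ring.

The reactant is a cyclopentadiene ring of five carbons, one of them saturated. That saturated carbon is C3, and it has no hydrogen. Its four neighbours are all carbons: a methyl group, the acyl carbon C6, and the ring atoms C7 and C8. Walking round the ring gives C3, C7, C1, C5, C8 and back to C3. The diene's double bonds are C7-C1 and C5-C8, joined through the single bond C1-C5. Each of C7, C1, C5 and C8 carries one hydrogen.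

Now the acyl group. C6 is a ketone carbon with a double bond to its oxygen. Its other substituent is a methylene, which runs on to a carbon bearing two methyl groups. That chain is a passenger, and the carbon-oxygen double bond is the same at both ends.

What has to change: C6 goes from C3 to the ring neighbour C7. C6-C7 forms and C6-C3 breaks, so one bond is made and one is lost. The ring's bonding shifts in the same step. C7-C1 drops to a single bond, and so does C5-C8. C1-C5 rises to a double bond, and C3-C8 rises to a double bond. C3 and C7 stay bonded to each other throughout.

Reading the product off the same labels: C7 is now the saturated ring carbon, carrying the acyl group and its one hydrogen, with C3 and C1 as its ring neighbours. The methyl group remains on C3, which is now a doubly bonded ring carbon right next to the carbon that took the acyl group. The new diene is C3-C8 and C1-C5, joined through C5-C8. C8, C5 and C1 bear hydrogen and nothing else at either end.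

The question to carry along the path: how far have C6-C7 and C6-C3 come at the saddle point, and where does that place this step in its class?

A bond's progress is the share made of its change in Wiberg bond order from end to end of the path; the energies, electronic, in the gas phase, at B3LYP-D3(BJ)/def2-SVP, count from the minimum at the reactant end of the path. 18.9 kcal/mol up to the saddle point, -2.7 kcal/mol from end to end of the path. At the saddle point C6-C7 measures 1.93 Å (bond order 0.42) and C6-C3 measures 1.94 Å (bond order 0.41). 49%: so far, on the mean, the two forming and breaking bonds have come at the saddle point; over 97 steps of the class, computed alike, the median is 50%, and the middle eight tenths run from 48% to 52%: this step lies at the lower edge of that span, within a point of its end. Cut in two at their median reaction energy, -1.7 kcal/mol, these steps stand so: the half with the lower reaction energies has its saddle points at a median of 49%, the other half at 50%: within a point of each other: in this class the two halves do not part; this step is of the half with the lower reaction energies. Three classes computed alike, in the order of their median reaction energies, each with that median and with the median of how far the bonds have come at its saddle points: 228 steps of the kind a 1,3-dipolar cycloaddition of a nitrone to an alkyne: -43.2 kcal/mol, 31%; 162 steps of the kind a [3,3]-sigmatropic rearrangement of an allylic cyanate or thiocyanate to an isocyanate or isothiocyanate: -29.8 kcal/mol, 38%; this step's own class, 97 steps: -1.7 kcal/mol, 50%. A next step of this step's class has 2 points to allow for around the class's median: eight of ten or more of its steps keep within that.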